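`C[C:6]1(C)[CH:1]=[CH:9][C:5](c2ccncc2)=[CH:2][S:4]1`

The question is what happens to the barrier of a sulfur ring opening when a 4-pyridyl group takes the place of an ethyl group on C5.

Both molecules are six-membered rings with one sulfur atom. In `C[C:6]1(C)[CH:1]=[CH:9][C:5](c2ccncc2)=[CH:2][S:4]1` the atom C6 carries two methyl groups and is bonded to S4, and C5 carries the 4-pyridyl group; `CC[C:5]1=[CH:2][S:4][C:6](C)(C)[CH:1]=[CH:9]1` has the same frame with the ethyl group on C5. The drawn reaction of the 4-pyridyl member is `C[C:6]1(C)[CH:1]=[CH:9][C:5](c2ccncc2)=[CH:2][S:4]1>>C[C:6](C)=[CH:1]/[CH:9]=[C:5](/c1ccncc1)[CH:2]=[S:4]`. S4-C6 breaks, S4-C2, C5-C9 and C1-C6 rise to double bonds, and C5-C2 and C1-C9 drop to single bonds. So the varied group stands on neither end of S4-C6: C5 is next to C2, and C2 is bonded to S4.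

The forecaster judged the ethyl group a neutral reference that adds nothing to the pi system. It reasoned that the stretching S4-C6 bond would feed electron density into the carbon framework near C2 and C5. The forecaster expected the 4-pyridyl group to take up part of that density at the transition state. It judged that this gain would outweigh a small loss of conjugation from the group twisting in the open chain. The forecaster reasoned that the effect would be damped at a branching position of the developing triene. It expected the 4-pyridyl member to have the lower barrier, and it guessed the size of the gap.

Energies are given in electronic energy at ωB97M-V/def2-TZVP//B3LYP-D3(BJ)/def2-SVP in the gas phase, unless something else is named, and a barrier is counted from the reactant at its lowest located minimum. On the direction of the effect, the blind forecast that the 4-pyridyl member would have the lower barrier holds: the barrier in electronic energy above the reactant at its lowest located minimum at ωB97M-V/def2-TZVP//B3LYP-D3(BJ)/def2-SVP in the gas phase for the 4-pyridyl member, 31.8 kcal/mol, is lower than that for the ethyl member, 32.9 kcal/mol. The blind forecast of 1.5 kcal/mol for the gap by which the 4-pyridyl member would lie below the other, both barriers taken in electronic energy above the reactant at its lowest located minimum at ωB97M-V/def2-TZVP//B3LYP-D3(BJ)/def2-SVP in the gas phase, came out 0.4 kcal/mol too large, which counts as a hit. The answer to the question, from one member to the other, is that the barrier in electronic energy above the reactant at its lowest located minimum at ωB97M-V/def2-TZVP//B3LYP-D3(BJ)/def2-SVP in the gas phase of the 4-pyridyl member lies 1.1 kcal/mol below that of the ethyl member.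

The transition state of each member comes next, and the bond to ask about is S4-C6, the one that breaks. By bond order is meant the Wiberg bond order in the IAO basis, at B3LYP-D3(BJ)/def2-SVP. In the optimised structures, S4-C6 at the transition state of the ethyl member, 2.64 Å, is shorter than that bond at the transition state of the 4-pyridyl member, 2.69 Å. As for the progress of that bond, the share of its change in bond order that S4-C6 has made at the transition state of the ethyl member, 74%, and that at the transition state of the 4-pyridyl member, 78%, are about the same. On the position of the saddle point, the transition state is late in both members.

The step ends at the open chains `CC(C)=C/C=C(\C=S)c1ccncc1` and `CC/C(C=S)=C/C=C(C)C`, and the reaction energy in electronic energy between the reactant and the product, each at its lowest located minimum at ωB97M-V/def2-TZVP//B3LYP-D3(BJ)/def2-SVP in the gas phase for the 4-pyridyl member, 19.9 kcal/mol, is higher than that for the ethyl member, 17.5 kcal/mol. One further comparison of the two barriers remains. The barrier in electronic energy above the reactant at its lowest located minimum at B3LYP-D3(BJ)/def2-SVP in the gas phase for the ethyl member, 24.5 kcal/mol, and that for the 4-pyridyl member, 23.7 kcal/mol, are about the same.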